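What changes in this reaction when the aldehyde carries a 3-furyl group in place of a 2-furyl group?

Look at the bonds to be made and broken in `CS[c:5]1o[cH:3][cH:1][cH:6]1.c1coc(C[CH:8]=[O:9])c1>>CS[C@@:5]12O[C@@H:3]([CH:1]=[CH:6]1)[C@H:8](Cc1ccco1)[O:9]2`: C3-C8 and C5-O9 form, and no bond is drawn as broken outright. C8-O9 drops to a single bond, C3-C1 and C6-C5 drop to single bonds, and C1-C6 rises to a double bond. C3 and C5 are the two carbons beside the ring oxygen of `CS[c:5]1[cH:6][cH:1][cH:3]o1`, and C5 carries the methylthio group. C8 and O9 are the aldehyde carbon and oxygen of `O=CCc1ccco1`.

The 3-furyl member has the aldehyde `[O:9]=[CH:8]Cc1ccoc1`, and the other partner stays as it was. In each aldehyde the furan ring hangs on a methylene group, and that methylene is bonded to C8. The change is the ring atom through which the furan is attached. It sits on no atom that gains a bond and next to none, further off, beyond the methylene.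

What does this shift do to the barrier? How do the two new bonds stand at each transition state? Where does the step end?

For the energies, unless something else is named, barriers are counted from the separated molecules and given in electronic energy, in the gas phase, at ωB97M-V/def2-TZVP//B3LYP-D3(BJ)/def2-SVP. Each member's transition state is the exo one; the endo paths are not compared here. The calculation gives a barrier for the 2-furyl member of 19.0 kcal/mol in electronic energy above the separated molecules at ωB97M-V/def2-TZVP//B3LYP-D3(BJ)/def2-SVP in the gas phase. Beside it stands a barrier for the 3-furyl member of 20.0 kcal/mol in electronic energy above the separated molecules at ωB97M-V/def2-TZVP//B3LYP-D3(BJ)/def2-SVP in the gas phase. Put side by side, the barrier in electronic energy above the separated molecules at ωB97M-V/def2-TZVP//B3LYP-D3(BJ)/def2-SVP in the gas phase of the 3-furyl member lies 1.1 kcal/mol above that of the 2-furyl member.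

Now the transition states, and a word on terms: by bond order is meant the Wiberg bond order in the IAO basis, by charge the IAO charge, at B3LYP-D3(BJ)/def2-SVP. The methylene hangs on C8. The bond to ask about is C3-C8, and then C5-O9. How do these two stand against each other? At the transition state of the 2-furyl member, C3-C8 is further along than C5-O9. Turn to the second aldehyde, and at the transition state of the 3-furyl member, C5-O9 is less advanced than C3-C8.

Where on the path do the two saddle points stand? The transition state is central in both members. And the share of change made, the charges on the reacting atoms, the evenness of the two new bonds? The two members are about the same in the mean share of their change in bond order that the two forming bonds have made, the charge on C3, the charge on C5, the charge on C8, the charge on O9 and the synchronicity, all at the transition state.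

What of the end of the step, the bridged product `CS[C@]12C=C[C@H](O1)[C@H](Cc1ccco1)O2` and its counterpart `CS[C@]12C=C[C@H](O1)[C@H](Cc1ccoc1)O2`? In the calculation, the reaction energy in electronic energy between the separate, relaxed molecules of the two sides at ωB97M-V/def2-TZVP//B3LYP-D3(BJ)/def2-SVP in the gas phase for the 2-furyl member, -1.8 kcal/mol, and that for the 3-furyl member, -1.0 kcal/mol, are about the same.

One last pair of barriers comes from the level used for the geometries: the barrier in electronic energy above the separated molecules at B3LYP-D3(BJ)/def2-SVP in the gas phase for the 2-furyl member, 16.4 kcal/mol, and that for the 3-furyl member, 17.2 kcal/mol, are about the same.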